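The bonds to make and break are read from this drawing: `Cl[C:10]([CH:7]=[C:5]=[O:8])=[O:3].C[C:1](CCC#N)=[O:9]>>C[C@:1]1(CCC#N)[O:3][C:10](Cl)=[CH:7][C:5](=[O:8])[O:9]1`.

As drawn, from left to right, this step is a [4+2] cycloaddition of an alpha-oxoketene with a carbonyl compound to a 1,3-dioxin-4-one.

Which bonds change? Two bonds form, O3-C1 and C5-O9, and none breaks as drawn. O3-C10 drops to a single bond, C7-C5 drops to a single bond, and C1-O9 drops to a single bond. C10-C7 rises to a double bond.

What reacts on the left? `[O:8]=[C:5]=[CH:7][C:10](=[O:3])Cl` is a ketene: C5 carries O8 and is doubly bonded to C7, a carbon with one hydrogen. C7 also bears C10, the carbon of an acid chloride group, with O3 as its carbonyl oxygen and a chlorine beside it. `C[C:1](=[O:9])CCC#N` is a ketone: O9 is the carbonyl oxygen on C1, and C1 bears a methyl group and a two-carbon chain ending in a cyano group.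

What stands on the right? `C[C@@:1]1(CCC#N)[O:9][C:5](=[O:8])[CH:7]=[C:10](Cl)[O:3]1` is one molecule with a six-membered ring that holds two oxygen atoms. C1 carries O3, O9, the methyl group and the chain, and it is a stereocentre as drawn. C10 carries O3 and the chlorine. C5 carries O9 and, outside the ring, O8 as a carbonyl oxygen.

By reaction energy is meant the difference between the separate, relaxed molecules of the two sides; the energies are electronic, in the gas phase; the geometries come from B3LYP-D3(BJ)/def2-SVP and stay the same at both levels.

From B3LYP-D3(BJ)/def2-SVP to B3LYP-D3(BJ)/def2-TZVP this step's reaction energy goes from -18.8 kcal/mol to -11.7 kcal/mol; that is a shift of +7.1 kcal/mol.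

In this class, with 473 steps counted, the same change of level shifts the reaction energy by +7.6 kcal/mol in the median, by +6.4 kcal/mol to +9.2 kcal/mol in eight of ten; this step is among those counted and lies inside that span.

As to a further step of the class, the estimate of the reaction energy at B3LYP-D3(BJ)/def2-TZVP is the value at B3LYP-D3(BJ)/def2-SVP plus 7.6 kcal/mol, give or take 1.6 kcal/mol, that span's farthest reach from its median; that margin is on the change of level alone.

This step by the rule: -18.8 kcal/mol plus 7.6 kcal/mol comes to -11.2 kcal/mol; the calculation at B3LYP-D3(BJ)/def2-TZVP has -11.7 kcal/mol, a gap of 0.5 kcal/mol, inside the margin. This step's reaction energy is better taken from ωB97M-V/def2-TZVP, which on the same geometries gives -19.0 kcal/mol.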